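Two groups flank the double bond of `C/[CH:4]=[CH:5]\N`: a methyl group on C4 and an amino group on C5. In `N[NH:8][CH3:2]` the nitrogen N8 bears the methyl carbon C2, a hydrogen and an amino group. The product `C[CH:4]([CH:5](N)[NH:8]N)[CH3:2]` has C2 on C4 beside the original methyl group, and N8 now sits on C5 next to the amino group. Read from the drawings, C2 moves from N8 to C4. C2-C4 forms. N8-C5 forms. C2-N8 breaks, and C5-C4 drops to a single bond. The reacting atoms C2, C4, C5 and N8 make up a ring of four atoms at the transition state.

From these structures the forecaster reasoned that C4 would act as the nucleophilic end of the double bond. The amino group on C5 was thought to push density toward C4. The forecaster pictured C4 attacking C2 with N8 as the leaving group. It thought a methyl group would migrate poorly. The ring of four atoms should force an awkward angle of attack at C2. That angle and the stretching of C2-N8 and the pi bond at once should be what the barrier has to pay for. The new C2-C4 bond should be partly formed before C2-N8 was substantially broken. The path was expected to run in two stages, with the methyl transfer through the transition state and the swing of N8 onto C5 only then. A barrier of this origin and so distorted a geometry should place the transition state centrally.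

Two conventions apply from here on. Energies are given in electronic energy at B3LYP-D3(BJ)/def2-SVP in the gas phase, unless something else is named, and a barrier is counted from the complex of the two partners. The bond orders are of Wiberg's kind, in the IAO basis.

Take N8 and C5 on the computed path: 1% into the stretch of the path in which the bonds change, the electronic energy at B3LYP-D3(BJ)/def2-SVP in the gas phase stands at 34.4 kcal/mol above the complex of the two partners; C2-C4 is 2.85 Å long (bond order 0.00), N8-C5 is 2.11 Å long (0.14), C2-N8 is 1.45 Å long (1.01). Do the bonds change together or one after the other? Along the path N8-C5 changes before C2-C4. N8-C5 reaches half of its change at 30% of the stretch of the path in which the bonds change. The forecast that N8 would swing onto C5 only after the methyl transfer does not hold. Turning to the pair C2-C4 and C2-N8, the blind forecast that C2-C4 would change before C2-N8 along the path has the numbers leaning against it: the bond orders later on the path put C2-N8 ahead, though not by enough on every measure for a firm call. The forecast that the path would run in two stages does not hold: the path runs in one stage.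

Where does the transition state lie? The transition state comes at 56% of the stretch of the path in which the bonds change. The climb to it comes out as a 91.3 kcal/mol barrier in electronic energy above the complex of the two partners at ωB97M-V/def2-TZVP//B3LYP-D3(BJ)/def2-SVP in the gas phase. The path's own profile carries an 88.1 kcal/mol barrier in electronic energy above the complex of the two partners at B3LYP-D3(BJ)/def2-SVP in the gas phase. The blind forecast of 65.0 kcal/mol for the barrier in electronic energy above the complex of the two partners at B3LYP-D3(BJ)/def2-SVP in the gas phase came out 23.1 kcal/mol too low. On the position of the saddle point, the blind forecast that the transition state would be central holds: the three forming and breaking bonds have made 58% of their change in bond order at the transition state, on average: by that measure (under 40% early, over 60% late) it is central; where it lies on the way, in per cent of the stretch, is another measure. The bond N8-C5 comes up again here: N8-C5 is further along than C2-C4 at the transition state.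

Turn now to C2-N8 and C2-C4: 76% into the stretch of the path in which the bonds change, the electronic energy at B3LYP-D3(BJ)/def2-SVP in the gas phase stands at 77.7 kcal/mol above the complex of the two partners; C2-C4 is 2.29 Å long (bond order 0.71), N8-C5 is 1.49 Å long (0.93), C2-N8 is 2.15 Å long (0.20). At 76% of that stretch the path is not yet at its end: the energy there lies 93.5 kcal/mol above the minimum at the product end of the path. The calculation assigns the step a -15.8 kcal/mol reaction energy in electronic energy between the minima at the two ends of the path at B3LYP-D3(BJ)/def2-SVP in the gas phase.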